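Start from the drawing: `C[Se][C@H]1C[C@H:1]2[CH:9]=[CH:8][C@@H:7]1[C:5](=O)[O:2]2>>O=[C:5]=[O:2].C[Se][C@H]1C[CH:1]=[CH:9][CH:8]=[CH:7]1`. C7 carries the carbonyl carbon C5 of the cyclic ester bridge, and its other ring neighbour, besides C8, is the carbon bearing the methylselenyl group. C1 carries the ester oxygen O2 and sits next to the ring methylene. C8 and C9 hold the double bond of the reactant and link C7 to C1 on the other side.

Two bonds break: C7-C5 and C1-O2. The whole bridge leaves as `O=[C:5]=[O:2]`, and O2-C5 rises to a double bond. In the ring left behind, C7-C8 rises to a double bond, C9-C1 rises to a double bond, and C8-C9 drops to a single bond. That six-membered carbon ring is `C[Se][C@@H]1C=CC=CC1`, with the methylselenyl group still on its carbon. As drawn, from left to right, this step is a retro-Diels-Alder loss of carbon dioxide from the bicyclic adduct of a 2-pyrone and an alkene.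

The saddle point and the minima on both sides were optimised at B3LYP-D3(BJ)/def2-SVP. Every other level here is a single point on those geometries. Open questions for these notes: how high is the barrier at each level, what does the reaction energy come to at each, and how far does each barrier sit from the value at the geometry's own level?

Convention for the energies: the setting, unless another is named: electronic energy, B3LYP-D3(BJ)/def2-SVP, the gas phase; a barrier is measured from the reactant at its lowest located minimum.

The geometry's own level puts the saddle point at a 30.5 kcal/mol barrier in electronic energy above the reactant at its lowest located minimum at B3LYP-D3(BJ)/def2-SVP in the gas phase. The single points open with a 39.9 kcal/mol barrier in electronic energy above the reactant at its lowest located minimum at M06-2X/6-31G(d)//B3LYP-D3(BJ)/def2-SVP in the gas phase. Keeping that method and changing the basis set brings a 38.3 kcal/mol barrier in electronic energy above the reactant at its lowest located minimum at M06-2X/def2-TZVP//B3LYP-D3(BJ)/def2-SVP in the gas phase. The remaining single point gives a 34.4 kcal/mol barrier in electronic energy above the reactant at its lowest located minimum at PBE0-D3(BJ)/def2-TZVP//B3LYP-D3(BJ)/def2-SVP in the gas phase.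

Now the two sides of the reaction, `C[Se][C@H]1C[C@H]2C=C[C@@H]1C(=O)O2` against the two products. The geometry's own level has a reaction energy in electronic energy between the separate, relaxed molecules of the two sides at B3LYP-D3(BJ)/def2-SVP in the gas phase that comes to -7.0 kcal/mol. In the same order, the single points start with a reaction energy in electronic energy between the separate, relaxed molecules of the two sides at M06-2X/6-31G(d)//B3LYP-D3(BJ)/def2-SVP in the gas phase that comes to 0.0 kcal/mol. Next stands a reaction energy in electronic energy between the separate, relaxed molecules of the two sides at M06-2X/def2-TZVP//B3LYP-D3(BJ)/def2-SVP in the gas phase that comes to -6.0 kcal/mol. The remaining one has a reaction energy in electronic energy between the separate, relaxed molecules of the two sides at PBE0-D3(BJ)/def2-TZVP//B3LYP-D3(BJ)/def2-SVP in the gas phase that comes to -3.5 kcal/mol.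

Back to the barrier, this time as shifts from the geometry's own level, with the levels in the same order. Set against B3LYP-D3(BJ)/def2-SVP, M06-2X/6-31G(d)//B3LYP-D3(BJ)/def2-SVP raises the barrier, counted from the reactant at its lowest located minimum, by 9.4 kcal/mol, both in electronic energy in the gas phase. For the same method on the other basis set, set against B3LYP-D3(BJ)/def2-SVP, M06-2X/def2-TZVP//B3LYP-D3(BJ)/def2-SVP raises the barrier, counted from the reactant at its lowest located minimum, by 7.8 kcal/mol, both in electronic energy in the gas phase. And for the remaining single point, set against B3LYP-D3(BJ)/def2-SVP, PBE0-D3(BJ)/def2-TZVP//B3LYP-D3(BJ)/def2-SVP raises the barrier, counted from the reactant at its lowest located minimum, by 3.9 kcal/mol, both in electronic energy in the gas phase.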